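On seeing `c1ccc(O[C:5]2=[CH:6][CH2:4]O[CH2:1]2)cc1>>c1ccc(O[c:5]2[cH:6][cH:4]o[cH:1]2)cc1.[H][H]`, the forecaster thought of one move: two hydrogens leaving the ring as a molecule of dihydrogen while the ring turned into a furan.

As drawn, from left to right, this step is a loss of dihydrogen from a five-membered ring (a 1,4-elimination across the ring).

Read the drawing the way you read any substrate. The ring has five members. Going round it, they are C1, the ring oxygen, C4, C6 and C5. C5 carries the phenoxy group and is double-bonded to C6. C1 and C4 are the two saturated ring carbons, one on each side of the oxygen. H1 sits on C1 and H4 sits on C4. Two bonds break, H1-C1 and C4-H4, and one forms, H1-H4. The ring bonds C1-C5, C6-C4 and C5-C6 change their order as well.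

The forecaster expected a demanding step. It reasoned that the two hydrogens had to come within bonding distance while both of their bonds to carbon were stretched. The forecaster argued that the phenoxy group on C5 should matter little to the barrier. It reasoned that the ring oxygen should hold C1 and C4 close enough to ease the approach of the hydrogens slightly. The forecaster judged that the driving force should be small for a furan. From these points the forecaster inferred a figure for the barrier. It expected H1-H4 to be close to its length in the free molecule at the transition state. It expected the bonds to carbon to be clearly stretched there, and it set a figure on H1-C1. The forecaster reasoned that bond breaking and bond making should be roughly balanced. It concluded that the transition state should lie centrally along the path.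

Now the calculation. The path has a single stage, and the calculation finds a single imaginary frequency of 1579i cm-1. Three bonds share that motion. H1-H4 makes up 52% of the stretching of the three forming and breaking bonds in the imaginary mode, while H1-C1 makes up 24% of the stretching of the three forming and breaking bonds in the imaginary mode and C4-H4 makes up 24% of the stretching of the three forming and breaking bonds in the imaginary mode.

Take the new bond. Once free, the hydrogen molecule has an H1-H4 distance of 0.76 Å at the product end of the path. While the pair is still attached to the ring, the optimised structure has an H1-H4 distance of 1.06 Å at the transition state. The forecast of 0.98 Å for H1-H4 is 0.08 Å shorter than the calculated value and counts as a hit. Even so, H1-H4 at the transition state lies further from its length in the free molecule than the forecaster expected.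

The bonds to carbon are the ones a chemist pictures being pulled apart. On the C1 side, the structure starts from an H1-C1 distance of 1.11 Å at the reactant end of the path and reaches an H1-C1 distance of 1.51 Å at the transition state. The forecast of 1.45 Å for H1-C1 is 0.06 Å shorter than the calculated value and counts as a hit. Across the ring oxygen, the matching bond goes from a C4-H4 distance of 1.11 Å at the reactant end of the path to a C4-H4 distance of 1.51 Å at the transition state. H1-C1 at the transition state, 1.51 Å, and C4-H4, 1.51 Å, are about the same.

Next come the two hydrogens themselves. Charges are IAO charges and bond orders are Wiberg bond orders in the IAO basis, at B3LYP-D3(BJ)/def2-SVP. H1 goes from a charge of 0.13 e on H1 at the reactant end of the path to a charge of 0.00 e on H1 at the transition state. H4 goes from a charge of 0.12 e on H4 at the reactant end of the path to a charge of -0.01 e on H4 at the transition state.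

Bond orders give a second look at the same atoms. The computed structure has an H1-H4 bond order of 0.43, along with an H1-C1 bond order of 0.46 and a C4-H4 bond order of 0.46. The ring bonds show a C1-C5 bond order of 1.20, a C6-C4 bond order of 1.25 and a C5-C6 bond order of 1.54.

How far has each bond come? H1-H4 has made 43% of its change in bond order. H1-C1 has made 51% of its change in bond order, and C4-H4 has made 50% of its change in bond order. Along the path H1-C1 and C4-H4 change together, and at the transition state, H1-C1 and C4-H4 are about equally far along. The three forming and breaking bonds have made 48% of their change in bond order on average at the transition state. The blind forecast that the transition state would be central holds: the transition state is central.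

How high is the climb? That is the number a synthetic chemist looks for first. Unless something else is named, an energy here is a free energy (harmonic, 1 M) at ωB97M-V/def2-TZVP on geometries from B3LYP-D3(BJ)/def2-SVP in the gas phase, and a barrier is counted from the minimum at the reactant end of the path. The step as a whole comes with a reaction energy of 9.3 kcal/mol in free energy (harmonic, 1 M) between the minima at the two ends of the path at ωB97M-V/def2-TZVP//B3LYP-D3(BJ)/def2-SVP in the gas phase.

A synthetic chemist also asks about the medium. Going from the gas phase to the SMD (solvation model based on density) continuum model of acetonitrile at B3LYP-D3(BJ)/def2-SVP, in electronic energy, moves the barrier, counted from the reactant at its lowest located minimum, by 0.2 kcal/mol, which counts as about the same. Going from the gas phase to the SMD (solvation model based on density) continuum model of toluene at B3LYP-D3(BJ)/def2-SVP, in electronic energy, moves the barrier, counted from the reactant at its lowest located minimum, by 0.4 kcal/mol, which counts as about the same.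

That leaves the climb itself, method by method. In the calculation, the barrier in free energy (harmonic, 1 M) above the minimum at the reactant end of the path in the gas phase, always with the saddle point and the minima on both sides as optimised at B3LYP-D3(BJ)/def2-SVP, comes to 49.2 kcal/mol at B3LYP-D3(BJ)/def2-SVP, 51.2 kcal/mol at B3LYP-D3(BJ)/def2-TZVP, 54.3 kcal/mol at M06-2X/6-311+G(d,p), 54.2 kcal/mol at M06-2X/def2-TZVP and 52.7 kcal/mol at ωB97M-V/def2-TZVP. The blind forecast of 46.0 kcal/mol for the barrier in free energy (harmonic, 1 M) above the minimum at the reactant end of the path at ωB97M-V/def2-TZVP//B3LYP-D3(BJ)/def2-SVP in the gas phase lies 6.7 kcal/mol under the calculated value.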